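`Fc1c(F)c(F)c(CC[S@@H+:1][SiH2-:3])c(F)c1F>>Fc1c(F)c(F)c(CC[S:1][SiH3:3])c(F)c1F`

`C1CCC(CC[S@@H+:1][SiH2-:3])C1>>C1CCC(CC[S:1][SiH3:3])C1`

One class holds both reactions shown: taken from left to right as drawn, either one is a shift of a hydrogen from sulfur to silicon in the Lewis adduct of a silylene with a single thiol molecule, the second half of the insertion into the S-H bond, computed in the gas phase.

Start with what the pentafluorophenyl member and the cyclopentyl member have in common, the reacting end of the molecule. In each, a chain of two methylene groups ends at sulfur S1, and S1 is bonded to silicon Si3. On the left-hand side, S1 also carries H1, which gives it three neighbours and a positive formal charge, while Si3 has two hydrogens and a negative formal charge. On the right-hand side, both formal charges are gone. S1 has two neighbours, the chain and Si3, and Si3 has three hydrogens, the former H1 among them. Marking up the drawing for both members, the right-hand side has a new Si3-H1 bond, and the S1-H1 bond of the left-hand side is lost.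

The one swap is the group at the other end of the chain. The pentafluorophenyl member has a benzene ring there, attached through one ring carbon, with fluorine on each of the other five ring carbons. The cyclopentyl member has a saturated five-membered carbon ring there, also attached through one ring carbon. On each side of the arrow, this group sits on neither reacting atom and next to neither: the two methylene carbons stand between it and S1, and Si3 lies one bond beyond S1.

The level B3LYP-D3(BJ)/def2-SVP and the gas phase are common to the four reaction energies; the four numbers rest on the structures optimised at B3LYP-D3(BJ)/def2-SVP, on which the harmonic frequencies are computed at the same level; which member has the lower, that is the more negative, reaction energy is said only for differences above 1.0 kcal/mol; either member's reaction energy is a difference between the reactant and the product, each at its lowest located minimum: right-hand side less left-hand side; a molecule's zero-point-corrected energy takes in, beside the electronic energy, the energy that its harmonic vibrations keep at absolute zero.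

In electronic energy, -44.6 kcal/mol is computed as the reaction energy of the pentafluorophenyl member, -43.4 kcal/mol as that of the cyclopentyl member; the two differ by 1.2 kcal/mol, with the pentafluorophenyl member the lower.

In the zero-point-corrected energy the pentafluorophenyl member shows a reaction energy of -43.8 kcal/mol, the cyclopentyl member one of -42.6 kcal/mol; the difference comes to 1.2 kcal/mol, and the lower value belongs to the pentafluorophenyl member.

Subtracting the pentafluorophenyl member's reaction energy from the cyclopentyl member's gives the energy of a formal exchange: the cyclopentyl member's reaction forwards, the pentafluorophenyl member's backwards.

The step from electronic energy to the zero-point-corrected energy changes the reaction energy of the pentafluorophenyl member by +0.8 kcal/mol and that of the cyclopentyl member by +0.8 kcal/mol; the difference is +1.2 kcal/mol both times: unchanged to the tenth.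

Within the class (123 counted pairs from 117 reactions), the median sizes are 0.8 kcal/mol for the shift of a reaction energy and 0.1 kcal/mol for the change of a difference; in eight pairs out of ten the change stays at 0.2 kcal/mol or less; for the 60 pairs that can be ranked in electronic energy, the ranking in the zero-point-corrected energy is the same in 54, reversed in none and too close to call in 6; this pair is one of the pairs counted for the class.

For one more pair from the class, estimate the difference in the zero-point-corrected energy by the one in electronic energy; eight times out of ten the two lie within 0.2 kcal/mol; of the 60 ranked pairs the ranking survives in 54; one reaction energy alone shifts by 0.8 kcal/mol in the median, at least double the 0.1 kcal/mol of a difference; the accuracy of the harmonic treatment is not what these counts test.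

In this pair the difference is the same to the tenth at both settings, within the rule's 0.2 kcal/mol; and the pentafluorophenyl member keeps the lower reaction energy from electronic energy to the zero-point-corrected energy.

How often such an estimate holds was counted on some computed cases of the class; for further cases it may hold less often.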